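The forecaster saw two drawn structures, `C/N=C(\O)C(O)=C(C)C` and `[H]/[O+]=[C-]/C(C)(C)/C(O)=N/C`, the list of bonds that change, and the method to be used. It saw no energy, no length and no bond order of the calculation.

What do the structures say by themselves? In the labelled reaction `C/N=[C:3](\O)[C:4]([OH:2])=[C:6](C)C>>[H]/[O+:2]=[C-:4]/[C:6](C)(C)/[C:3](O)=N/C`, C3 is the carbon that bears a hydroxyl group and the doubly bonded nitrogen. C3-C4 breaks and C3-C6 forms, so this carbon moves from one end of the double bond to the other. C6 ends with four carbon neighbours, two of them methyl groups. C4 keeps only O2 and C6. The three reacting carbons make a ring of three atoms at the transition state.

How high should the barrier be? The forecaster reasoned that the step is the reverse of an easy shift in a divalent carbon species. It argued that the forward direction should therefore cost a great deal of energy. The forecaster thought that the barrier would be this cost plus the remaining barrier of the return shift.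

Where should the transition state lie? The forecaster pictured C3 bridging C4 and C6, partly bound to both. It reasoned that so costly a step should have a late transition state. The new bond was expected to be close to its final length, and the old bond was expected to be stretched past the bridged midpoint.

What geometry does the calculation give? The saddle point has a single imaginary frequency of 450i cm-1 and shows 1.70 Å for C3-C6 and 1.75 Å for C3-C4 at the transition state. For reference, the calculation gives C3-C4 measuring 1.49 Å at the reactant end of the path and C3-C6 measuring 1.53 Å at the product end of the path.

How far have the bonds changed? Here the charges are IAO charges and the bond orders are of Wiberg's kind, in the IAO basis, at B3LYP-D3(BJ)/def2-SVP. By these bond orders, C3-C6 has covered 67% of the way to its product bond order at the transition state, and C3-C4 has covered 49% of the way to its product bond order. The calculation also finds that on average the two forming and breaking bonds stand at 58% of their change in bond order.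

What does the climb cost? As a convention, barriers are counted from the minimum at the reactant end of the path; unless something else is named they are given in electronic energy, in the gas phase, at ωB97M-V/def2-TZVP//B3LYP-D3(BJ)/def2-SVP. The calculation gives a barrier of 69.2 kcal/mol in electronic energy above the minimum at the reactant end of the path at ωB97M-V/def2-TZVP//B3LYP-D3(BJ)/def2-SVP in the gas phase.

Now the verdicts, one by one. On the barrier: the blind forecast of 58.0 kcal/mol for the barrier in electronic energy above the minimum at the reactant end of the path at ωB97M-V/def2-TZVP//B3LYP-D3(BJ)/def2-SVP in the gas phase came out 11.2 kcal/mol too low.

On the forming bond: the blind forecast of 1.82 Å for C3-C6 at the transition state came out 0.12 Å too long, which counts as a hit.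

On the breaking bond: the forecast of 2.10 Å for C3-C4 came out 0.35 Å too long.

On the position of the transition state: the blind forecast that the transition state would be late does not hold: the transition state is central.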